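One position varies in this series: the group carried by the methylene carbon that stands on the inner carbon of a terminal alkyne. Six groups are tried there: methoxymethyl, acetyl(methyl)amino, methoxycarbonyloxy, isopropoxy, trimethylsiloxy and acetoxymethyl. Every one of these alkynes meets the same partner, dichloroketene, `O=C=C(Cl)Cl`, and the methoxymethyl member can stand for the set as drawn: `O=[C:3]=[C:1](Cl)Cl.COCC[C:5]#[CH:4]>>COCC[C:5]1=[CH:4][C:1](Cl)(Cl)[C:3]1=O`.

What all six share can be read off that scheme. Two bonds form. C1-C4 joins the ketene carbon that bears the two chlorine atoms to the terminal alkyne carbon, and C3-C5 joins the carbonyl carbon of the ketene to the inner alkyne carbon. C1-C3, drawn double in the ketene, drops to a single bond. C5-C4, drawn triple in the alkyne, is drawn double in the product. The product carries a four-membered ring that contains a ketone, a carbon with two chlorine atoms and a double bond. The side chain stands on one carbon of that double bond. In every member C4 carries only its hydrogen, so all of the variation lies on the side of C5.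

The structures also show where the members part. From C5 the chain starts with a methylene in all six, and the differences begin at the next atom. A first cut goes by that atom. Two alkynes continue with a second methylene, and two carbons then separate C5 from the oxygen: `C#CCCOC` and `C#CCCOC(C)=O`. Three alkynes have oxygen directly on the first methylene: `C#CCOC(C)C`, `C#CCO[Si](C)(C)C` and `C#CCOC(=O)OC`. One has nitrogen in that place: `C#CCN(C)C(C)=O`. A second cut goes by what lies beyond the heteroatom. The acetoxymethyl, methoxycarbonyloxy and acetyl(methyl)amino groups each bring a carbonyl carbon. The methoxymethyl and isopropoxy groups end in plain carbon groups, and the trimethylsiloxy group brings silicon.

Three questions are open at this point. Do the barriers sort along either of these cuts? How far has each new bond come at the transition state, from member to member? What charge does the carbon next to the varied chain carry there? No cause for any single value is offered in what comes next; the discussion stays with what was computed.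

The energies come in here, and unless something else is named, an energy here is an electronic energy at ωB97M-V/def2-TZVP on geometries from B3LYP-D3(BJ)/def2-SVP in the gas phase and a barrier is counted from the separated molecules. How high is the climb, then, across the six alkynes? The highest barriers in electronic energy above the separated molecules at ωB97M-V/def2-TZVP//B3LYP-D3(BJ)/def2-SVP in the gas phase in the series are about the same: 19.5 kcal/mol for the methoxymethyl member and 19.3 kcal/mol for the methoxycarbonyloxy member. Those two members belong to different groups of the first cut. For a further pair of alkynes, both with oxygen on the first methylene, the barrier in electronic energy above the separated molecules at ωB97M-V/def2-TZVP//B3LYP-D3(BJ)/def2-SVP in the gas phase for the isopropoxy member, 17.8 kcal/mol, and that for the trimethylsiloxy member, 17.0 kcal/mol, are about the same. The remaining two barriers come singly. The alkyne with nitrogen on the first methylene has a barrier for the acetyl(methyl)amino member of 17.3 kcal/mol in electronic energy above the separated molecules at ωB97M-V/def2-TZVP//B3LYP-D3(BJ)/def2-SVP in the gas phase. The second alkyne with a two-carbon link to its oxygen has a barrier for the acetoxymethyl member of 16.7 kcal/mol in electronic energy above the separated molecules at ωB97M-V/def2-TZVP//B3LYP-D3(BJ)/def2-SVP in the gas phase. All six values lie within a range of 2.8 kcal/mol between the lowest and the highest value of the barrier in electronic energy above the separated molecules at ωB97M-V/def2-TZVP//B3LYP-D3(BJ)/def2-SVP in the gas phase in the series.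

The next quantity is the state of the bonds at the saddle point, and a word on terms comes before it: charges are IAO charges and bond orders are Wiberg bond orders in the IAO basis, at B3LYP-D3(BJ)/def2-SVP. Take the new bond C3-C5: in rising order of the share of its change in bond order that C3-C5 has made at the transition state: the isopropoxy member, 51%, and the methoxycarbonyloxy member, 51%, and the trimethylsiloxy member, 54%, and the acetoxymethyl member, 55%, and the methoxymethyl member, 56%, about the same; the acetyl(methyl)amino member, 67%. What of C1-C4 in the same transition states? For the three groups with a carbonyl carbon, C1-C4 has covered 21% of the way to its product bond order at the transition state of the acetyl(methyl)amino member, C1-C4 has covered 15% of the way to its product bond order at the transition state of the acetoxymethyl member and C1-C4 has covered 14% of the way to its product bond order at the transition state of the methoxycarbonyloxy member. For the other three groups, C1-C4 has covered 16% of the way to its product bond order at the transition state of the methoxymethyl member, C1-C4 has covered 13% of the way to its product bond order at the transition state of the isopropoxy member and C1-C4 has covered 13% of the way to its product bond order at the transition state of the trimethylsiloxy member.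

Which of the two new bonds has come further within a single member? The question can be put to the alkyne with nitrogen and to one with a carbonyl group on oxygen. At the transition state of the acetyl(methyl)amino member, C3-C5 is further along than C1-C4. In the same way, at the transition state of the methoxycarbonyloxy member, C1-C4 is less advanced than C3-C5.

Where along the path does each saddle point lie? Here the first cut gives a convenient way through the members. The transition state of the acetyl(methyl)amino member is central. For the alkynes with oxygen on the first methylene, the transition state of the isopropoxy member is early, the transition state of the trimethylsiloxy member is early and the transition state of the methoxycarbonyloxy member is early. For the two alkynes with a second methylene, the transition state of the methoxymethyl member is early and the transition state of the acetoxymethyl member is early.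

The last question concerns the atom through which every side chain is attached to the reacting core. On C5, the two alkynes with a second methylene show a charge of 0.03 e on C5 at the transition state of the methoxymethyl member and a charge of 0.03 e on C5 at the transition state of the acetoxymethyl member. The three with oxygen on the first methylene show a charge of 0.00 e on C5 at the transition state of the isopropoxy member, a charge of 0.01 e on C5 at the transition state of the trimethylsiloxy member and a charge of 0.01 e on C5 at the transition state of the methoxycarbonyloxy member. The alkyne with nitrogen in that place shows a charge of 0.01 e on C5 at the transition state of the acetyl(methyl)amino member.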